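`[CH:8]#[N+:3][O-:5].CC(C)C(=O)[CH:9]=[CH2:2]`

How does the barrier for the addition of `[CH:8]#[N+:3][O-:5]` across the alkene of a ketone change when the group on the carbonyl carbon is varied, and which other quantities differ from member to member?

In each ketone the alkene has a terminal methylene end, C2, and an inner carbon, C9, and C9 bears the carbonyl group. The other reactant, `[CH:8]#[N+:3][O-:5]`, ends in C8, which bears one hydrogen, and in O5, with N3 between them. The isopropyl member serves as the model: `[CH:8]#[N+:3][O-:5].CC(C)C(=O)[CH:9]=[CH2:2]>>CC(C)C(=O)[C@H:9]1[O:5][N:3]=[CH:8][CH2:2]1`. Two bonds form, C8-C2 and O5-C9. C2-C9 drops to a single bond and C8-N3 drops to a double bond. The reacting atoms C8, N3, O5, C9 and C2 form a ring of five atoms at the transition state, and the product `CC(C)C(=O)[C@@H:9]1[CH2:2][CH:8]=[N:3][O:5]1` keeps that ring, with the ketone group on C9. The same bonds change in all four members.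

What differs is the group on the carbonyl carbon. The carbonyl carbon stands between that group and C9, outside the ring of reacting atoms. The four ketones are `C=CC(=O)C(C)C` (isopropyl), `C=CC(=O)c1ccco1` (2-furyl), `C=CC(=O)C=C` (vinyl) and `C=CC(=O)C1CC1` (cyclopropyl). As drawn they form two pairs. The isopropyl and cyclopropyl groups join the carbonyl carbon through a carbon with single bonds alone, and the cyclopropyl group closes a ring of three carbons. The 2-furyl and vinyl groups join it through a carbon of a double bond. The 2-furyl ring has five atoms, one of them oxygen, and the vinyl group is a second alkene of the same kind as the reacting one.

The forecaster reasoned that the barrier would depend on how strongly the carbonyl could withdraw from the reacting alkene. The forecaster expected that the isopropyl member would have the lowest barrier, with the carbonyl left wholly available to the alkene. The cyclopropyl ring should donate somewhat into the carbonyl, and that would put its member a little higher. A vinyl group should spread the pull of the carbonyl over two alkenes and should give up part of its conjugation on the way to the transition state, which would place its member higher again. The 2-furyl ring was thought to donate strongly into the carbonyl and to lose the most conjugation. The forecaster judged that its member would stand highest.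

For the energies that come next, barriers are counted from the separated molecules; unless something else is named they are given in electronic energy, in the gas phase, at ωB97M-V/def2-TZVP//B3LYP-D3(BJ)/def2-SVP. On the sequence of the four barriers, the blind forecast that the barriers would rise in the order the isopropyl member, the cyclopropyl member, the vinyl member and the 2-furyl member stays open: the calculation does not settle it: in rising order of the barrier in electronic energy above the separated molecules at ωB97M-V/def2-TZVP//B3LYP-D3(BJ)/def2-SVP in the gas phase: the isopropyl member, 9.9 kcal/mol, and the cyclopropyl member, 10.2 kcal/mol, and the vinyl member, 10.2 kcal/mol, and the 2-furyl member, 10.5 kcal/mol, about the same. Across the members the calculation gives a range of 0.6 kcal/mol between the lowest and the highest value of the barrier in electronic energy above the separated molecules at ωB97M-V/def2-TZVP//B3LYP-D3(BJ)/def2-SVP in the gas phase in the series.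

Does the reaction energy differ across the members? In rising order of the reaction energy in electronic energy between the separate, relaxed molecules of the two sides at ωB97M-V/def2-TZVP//B3LYP-D3(BJ)/def2-SVP in the gas phase: the isopropyl member, -49.5 kcal/mol, and the cyclopropyl member, -49.3 kcal/mol, and the vinyl member, -49.0 kcal/mol, about the same; the 2-furyl member, -47.3 kcal/mol.

Next come the distances and charges at the saddle point. By bond order is meant the Wiberg bond order in the IAO basis, by charge the IAO charge, at B3LYP-D3(BJ)/def2-SVP. The transition state is early in all four members. The optimised structures have C8-C2 at 2.16 Å and O5-C9 at 2.47 Å at the transition state of the isopropyl member, and C8-C2 at 2.15 Å and O5-C9 at 2.48 Å at the transition state of the 2-furyl member. The calculation finds C8-C2 at 2.15 Å and O5-C9 at 2.48 Å at the transition state of the vinyl member, and C8-C2 at 2.16 Å and O5-C9 at 2.48 Å at the transition state of the cyclopropyl member.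

At the methylene end of the alkene the computed values are a charge of -0.26 e on C2 at the transition state of the isopropyl member and a charge of -0.25 e on C2 at the transition state of the 2-furyl member. The remaining two members have a charge of -0.25 e on C2 at the transition state of the vinyl member and a charge of -0.25 e on C2 at the transition state of the cyclopropyl member.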